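`C[O:5][CH:4]1CN[C:1](=O)[O:9]1`

One bond has to be made, C1-O5, and two have to be broken, C1-O9 and C4-O5, in the step `C[O:5][CH:4]1CN[C:1](=O)[O:9]1>>C[O:5][C:1](=O)NC[CH:4]=[O:9]`. A class means here the same pattern of bonds that form, break or change their order, between the same elements; its members are steps of two public data sets, computed anew. The reactant is a five-membered cyclic carbamate, an oxazolidinone with a methoxy group on the ring. Its ring runs from C1 through O9 to C4, on through a methylene group and a nitrogen bearing one hydrogen, and back to C1. C1 is the carbonyl carbon of the carbamate: it bears a doubly bonded oxygen, the ring nitrogen and the ring oxygen O9. C4 carries two oxygens, O9 and the methoxy oxygen O5, along with one hydrogen and the ring methylene group. O5 links C4 to a methyl group, and O9 links C4 to C1. The four reacting atoms are C1, O5, C4 and O9, and at the saddle point they form a ring of four atoms. The carbonyl oxygen on C1, the nitrogen, the methylene group and the hydrogen on C4 keep their drawn connections in the step. The product is an open-chain methyl carbamate with an aldehyde group at the end of its chain. The five-membered ring is gone: C1-O9 is lost, and C1 now bears the methoxy group through the new bond C1-O5. C4-O9 rises to a double bond, and C4 is now the aldehyde carbon, bearing its one hydrogen and the methylene group.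

The geometries come from B3LYP-D3(BJ)/def2-SVP; the barriers, electronic energies in the gas phase, count from the minimum at the reactant end of the path. At B3LYP/def2-SVP this step's barrier is 63.9 kcal/mol, at B3LYP-D3(BJ)/def2-SVP 63.2 kcal/mol: a move by -0.7 kcal/mol. For that change the class's median is -0.7 kcal/mol over 112 steps computed alike; eight of ten lie between -1.5 kcal/mol and -0.1 kcal/mol; this step lies inside that span. In eight of ten or more of these steps the class's median, added to the barrier at B3LYP/def2-SVP, gave the barrier at B3LYP-D3(BJ)/def2-SVP to within 0.8 kcal/mol: on a next step of the class computed alike allow for that much. For this step the sum is 63.2 kcal/mol and the barrier at B3LYP-D3(BJ)/def2-SVP 63.2 kcal/mol: 0.0 kcal/mol apart, within the allowance; without the median added the miss is 0.7 kcal/mol; this step is itself among the 112 steps counted.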